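Notes to self on this sulfur step. The forecaster could see the structures, the bonds that change, the level and the medium, and it could see no number from the calculation. The drawing to start from is `CC(=O)[N:4]=[S@:8](C)[CH2:7][CH:5]=[CH2:6]>>CC(=O)[N:4]([CH2:6][CH:5]=[CH2:7])[S:8]C`.

The step drawn here, read from left to right, is a [2,3] rearrangement of an allyl sulfilimine to an N-allyl sulfenamide.

Reading the labels on the left: S8 carries a methyl group, the allyl chain through C7, and N4 through a double bond. N4 also carries the acetyl group, and C6 is the far end of the chain. On the right, N4 is bonded to C6, to the acetyl carbon and to S8, while S8 keeps its methyl group. C6-N4 forms and C7-S8 breaks in the same step. C5-C7 rises to a double bond, and C6-C5 and N4-S8 each drop to a single bond.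

Now the forecast. The forecaster reasoned that the acetyl group on N4 would make that nitrogen somewhat less nucleophilic. That should keep the barrier from being very low. The forecaster thought the sulfur-nitrogen double bond a weak one. The sulfenamide should be considerably more stable than the sulfilimine, so the step should be clearly exothermic. The forecaster concluded that the downhill step should have an early transition state. C6-N4 should still be long at that point, and C7-S8 should be stretched moderately from its normal length. The forecaster guessed a figure for the barrier and for each of these two lengths.

Now the height of the climb. Barriers are counted from the reactant at its lowest located minimum; unless something else is named they are given in enthalpy, in the gas phase, at ωB97M-V/def2-TZVP//B3LYP-D3(BJ)/def2-SVP. The calculation gives a 23.6 kcal/mol barrier in enthalpy above the reactant at its lowest located minimum at ωB97M-V/def2-TZVP//B3LYP-D3(BJ)/def2-SVP in the gas phase. The blind forecast of 21.0 kcal/mol for the barrier in enthalpy above the reactant at its lowest located minimum at ωB97M-V/def2-TZVP//B3LYP-D3(BJ)/def2-SVP in the gas phase came out 2.6 kcal/mol too low. Across the whole step there is a reaction energy of -19.2 kcal/mol in enthalpy between the separate, relaxed molecules of the two sides at ωB97M-V/def2-TZVP//B3LYP-D3(BJ)/def2-SVP in the gas phase.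

Next the geometry, starting with the new bond. The path ends with C6-N4 measuring 1.47 Å at the product end of the path, and the optimised saddle point has C6-N4 measuring 2.32 Å at the transition state. The forecast of 2.15 Å for C6-N4 came out 0.17 Å too short.

On to the bond to sulfur. The path starts with C7-S8 measuring 1.85 Å at the reactant end of the path, and the saddle point has C7-S8 measuring 2.36 Å at the transition state. The forecast of 2.35 Å for C7-S8 came out 0.01 Å too short, which counts as a hit.

For the electronic side of the same structure, bond orders are Wiberg bond orders in the IAO basis and charges are IAO charges, at B3LYP-D3(BJ)/def2-SVP. The saddle point has C6-N4 with a bond order of 0.26 at the transition state and C7-S8 with a bond order of 0.44. Along the allyl chain it has C5-C7 with a bond order of 1.39 and C6-C5 with a bond order of 1.56.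

Charges next, each atom at both points. Nitrogen carries -0.69 e on N4 at the reactant end of the path and -0.56 e on N4 at the transition state. Sulfur carries 0.87 e on S8 at the reactant end of the path and 0.60 e on S8 at the transition state.

Last comes the question of how far the step has come at the saddle point. C6-N4 stands at 26% of its change in bond order, and C7-S8 stands at 52% of its change in bond order. C7-S8 is further along than C6-N4 at the transition state, with a synchronicity of 0.67 at the transition state. On average the two forming and breaking bonds stand at 39% of their change in bond order at the transition state. The blind forecast that the transition state would be early holds: the saddle point is early.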